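I start with the drawing: `C/[CH:5]=[CH:2]/[CH2:4][SiH2:1]c1ccco1>>C[C@@H:5]([CH:2]=[CH2:4])[SiH2:1]c1ccco1`. Si1 carries two hydrogens and a furan ring, and on the left it is bonded to C4, a methylene end. C4 is joined to C2, and C2 is double-bonded to C5, which bears the methyl group. On the right, Si1 sits on C5, C5 still bears its methyl group, and C2 and C4 make up a vinyl group. The furan ring stays on silicon on both sides.

The step drawn here, read from left to right, is a 1,3-silyl shift of an allylsilane.

I list the changes now. Si1-C5 forms. Si1-C4 breaks. C2-C5 drops to a single bond. C4-C2 rises to a double bond. The silicon group goes from one end of the three-carbon unit to the other.

That leaves me with questions. How long are the two silicon-carbon contacts at the saddle point? How far has each bond come? Which way does charge go? How high is the climb, and where does the step end?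

I take the contacts now. The optimised saddle structure has 2.29 Å for Si1-C5 and 2.32 Å for Si1-C4 at the transition state. I set the end points beside these: the calculation has an Si1-C4 distance of 1.90 Å at the reactant end of the path and an Si1-C5 distance of 1.91 Å at the product end of the path.

Next I need bond orders and charges. Charges are IAO charges and bond orders are Wiberg bond orders in the IAO basis, at B3LYP-D3(BJ)/def2-SVP.

At the saddle point I read an Si1-C5 bond order of 0.29 at the transition state and an Si1-C4 bond order of 0.26. Inside the three-carbon unit, the same structure carries a C4-C2 bond order of 1.28 and a C2-C5 bond order of 1.29.

Which silicon-carbon bond has moved further? Si1-C5 has covered 31% of the way to its product bond order, and Si1-C4 has covered 73% of the way to its product bond order. At the transition state, Si1-C5 is less advanced than Si1-C4.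

Where does that place the saddle point? On average the two forming and breaking bonds stand at 52% of their change in bond order at the transition state. This is a central transition state. The path has a single stage.

Now the charge on the migrating atom. The calculation starts from Si1 with a charge of 0.79 e at the reactant end of the path and arrives at Si1 with a charge of 0.87 e at the transition state. The receiving carbon appears as C5 with a charge of -0.14 e at the reactant end of the path and C5 with a charge of -0.26 e at the transition state.

I turn to the height. The level is PBE0-D3(BJ)/def2-TZVP//B3LYP-D3(BJ)/def2-SVP in the gas phase and the energies are given in electronic energy, unless something else is named; a barrier is counted from the minimum at the reactant end of the path. The climb comes out as a 42.9 kcal/mol barrier in electronic energy above the minimum at the reactant end of the path at PBE0-D3(BJ)/def2-TZVP//B3LYP-D3(BJ)/def2-SVP in the gas phase.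

Where does the step end? The path closes with a reaction energy in electronic energy between the minima at the two ends of the path at PBE0-D3(BJ)/def2-TZVP//B3LYP-D3(BJ)/def2-SVP in the gas phase that comes to 3.2 kcal/mol.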